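`Cl[C:6]#[N+:5][N-:8]c1ccccc1.C1COC([C:2]#[CH:7])O1`

Five atoms, C6, N5, N8, C7 and C2, make up the ring in which the bonds change. The reaction as drawn is `Cl[C:6]#[N+:5][N-:8]c1ccccc1.C1COC([C:2]#[CH:7])O1>>Cl[c:6]1[n:5][n:8](-c2ccccc2)[cH:7][c:2]1C1OCCO1`. The step drawn here, read from left to right, is a 1,3-dipolar cycloaddition of a nitrile imine to an alkyne.

In `Cl[C:6]#[N+:5][N-:8]c1ccccc1` a chain of three atoms runs from C6 through N5 to N8. C6 carries the chlorine atom and is joined to N5 by a triple bond. N5 bears the formal positive charge, and N8 bears the formal negative charge and the phenyl group. In `[CH:7]#[C:2]C1OCCO1` a triple bond joins C2 and C7. C7 carries a hydrogen atom, and C2 carries the dioxolane ring, attached through the ring carbon that holds both oxygen atoms. The chain of three atoms and the pair C2 and C7 supply the five ring atoms of the drawn product, `Clc1nn(-c2ccccc2)cc1C1OCCO1`.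

Two bonds form: C6-C2 and N8-C7. C6-N5 and C2-C7 are drawn as triple bonds on the left and as bonds of the new ring on the right. Every substituent stays on its atom: chlorine on C6, phenyl on N8, hydrogen on C7 and the dioxolane ring on C2. The formal charges of the left side are absent from the drawn product.

The drawing leaves open the height of the barrier and the place of the transition state on the path. This discussion stays with this one path and with what the calculation gives for it. The level is B3LYP-D3(BJ)/def2-SVP in the gas phase and the energies are given in electronic energy, unless something else is named; a barrier is counted from the complex of the two partners. In what comes below, by bond order is meant the Wiberg bond order in the IAO basis.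

Where does the transition state lie? The transition state is reached at 19% of the stretch of the path in which the bonds change. The atoms to look at there are C6 and C2, and N8 and C7: at 19% of the stretch of the path in which the bonds change the electronic energy at B3LYP-D3(BJ)/def2-SVP in the gas phase is 4.8 kcal/mol above the complex of the two partners, with C6-C2 at 2.38 Å (bond order 0.18), N8-C7 at 2.48 Å (0.15).

How high is the barrier? The climb comes out as a 4.8 kcal/mol barrier above the complex of the two partners, in electronic energy at B3LYP-D3(BJ)/def2-SVP in the gas phase, set beside a 7.0 kcal/mol barrier above the complex of the two partners, in electronic energy at ωB97M-V/def2-TZVP//B3LYP-D3(BJ)/def2-SVP in the gas phase.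

How far have the bond changes come at the transition state? Judged by how far the bond changes have come at the transition state, 13% on average (under 40% early, over 60% late), the transition state is early; the per cent of the stretch says where it lies on the way, which is another measure. The path has a single stage.

Look then at C6-C2 and N8-C7 once more: at 74% of the stretch of the path in which the bonds change the electronic energy at B3LYP-D3(BJ)/def2-SVP in the gas phase is 47.1 kcal/mol below the complex of the two partners, with C6-C2 at 1.61 Å (bond order 1.01), N8-C7 at 1.81 Å (0.87). From the point at 74% of that stretch the energy has 64.8 kcal/mol yet to fall to the minimum at the product end of the path. The path as a whole has a -111.9 kcal/mol reaction energy between the minima at the two ends of the path, in electronic energy at B3LYP-D3(BJ)/def2-SVP in the gas phase.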